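Bonds to keep track of in `O=[C:3]1[O:7][CH2:9][C@@:2]12CO2>>O=[C:3]=[C:2]1CO1.[O:7]=[CH2:9]`: C9-C2, C3-O7, C3-C2 and O7-C9. The steps of one class all share one pattern of changing bonds between the same elements; in this step a carbon-carbon bond breaks, a carbon-oxygen bond breaks, a carbon-carbon single bond becomes a double bond and a carbon-oxygen single bond becomes a double bond; the members are steps that start from one molecule, taken from two public data sets and computed anew. In the steps of one class the same bonds change and the same ones share an atom; the members have at most 9 non-hydrogen atoms. The reactant is one molecule with two small rings that share C2. One ring has four atoms, C2, C3, O7 and C9, and is a lactone: C3 is the carbonyl carbon, with its doubly bonded oxygen and single bonds to O7 and C2. O7 is the ring oxygen, bonded to C3 and C9. C9 is a methylene carbon between O7 and C2. The other ring has three atoms and is an epoxide: C2, an unlabelled methylene carbon and an unlabelled oxygen. C2 carries no hydrogen; its four bonds go to C3, C9 and the two other epoxide atoms, which makes it the spiro atom and the one stereocentre as drawn. C9-C2 breaks and C3-O7 breaks; these two lactone bonds share no atom. C3-C2 rises to a double bond, and O7-C9 rises to a double bond. At the saddle point the reacting atoms C2, C3, O7 and C9 form a ring of four atoms. New in the products: C3 bears two double bonds, to its oxygen and to C2, giving a ketene whose C2 end belongs to the three-membered ring, and O7 and C9 make up formaldehyde. Both barriers count from the minimum at the reactant end of the path, at B3LYP-D3(BJ)/def2-SVP, with geometries and harmonic frequencies of that level, as an ideal gas at 298.15 K and 1 atm; in this class one molecule passes through the saddle point. Three terms lead from the electronic barrier to the free energy of activation: zero-point energy, thermal enthalpy, and minus the temperature times the entropy, each as a change. A correction of -4.4 kcal/mol leads from this step's barrier of 62.0 kcal/mol in electronic energy to 57.6 kcal/mol in free energy. One molecule keeps its translation and nearly all its rotation: the entropy term alone comes to -1.4 kcal/mol. Four in five of 90 counted steps of the class show a correction from -4.6 kcal/mol to -2.7 kcal/mol, median -3.5 kcal/mol; this step's correction lies inside that range. On a further step of the class take 3.5 kcal/mol off the electronic barrier and keep a margin of 1.1 kcal/mol: that held in at least four of five counted steps. Checked on this step itself: 58.5 kcal/mol from the rule, 57.6 kcal/mol from the calculation, a distance of 0.9 kcal/mol, inside the margin.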